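The forecaster could see the two structures and the bonds that change, but it could see no energy, no length and no charge of the calculation. The reaction on the page is `C[N:4]([C:8](C1CC1)=[O:6])[SiH:5](C)C>>C/[N:4]=[C:8](\C1CC1)[O:6][SiH:5](C)C`.

As drawn, from left to right, this step is a 1,3-shift of a silyl group from nitrogen to oxygen.

What can be read off the drawing? In the reactant Si5 is bonded to N4 and bears two methyl groups and a hydrogen. N4 also bears a methyl group and is joined to C8, and C8 carries O6 as a carbonyl oxygen and a cyclopropyl ring. In the product Si5 is bonded to O6. Si5-O6 forms and Si5-N4 breaks. As drawn, N4-C8 rises to a double bond and C8-O6 drops to a single bond. The cyclopropyl ring stays whole on both sides, and neither structure has a formal charge.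

What passage did the forecaster imagine for silicon? The forecaster reasoned that the amide framework would hold N4 and O6 close together. The forecaster pictured a compact cyclic arrangement with Si5 attached to both atoms. It reasoned that silicon could accommodate a fifth partner. The forecaster thought the two methyl groups and the hydrogen on Si5 would let O6 approach without difficulty.

Which guesses came out of that picture? The forecaster guessed a height for the barrier from this compact cyclic passage. It expected Si5-N4 to be stretched at the transition state, and it expected Si5-O6 to be partly formed there. It guessed a length for each of the two. The forecaster reasoned that the cyclic arrangement would force both bonds to be partly formed. It concluded that the transition state would be central.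

How long is the bond that must break? The path starts with an Si5-N4 distance of 1.81 Å at the reactant end of the path. The optimised saddle point has an Si5-N4 distance of 2.01 Å at the transition state, and the forecast of 2.05 Å for Si5-N4 came out 0.04 Å too long, which counts as a hit.

How long is the bond that must form? The path ends with an Si5-O6 distance of 1.72 Å at the product end of the path. The saddle point has an Si5-O6 distance of 1.98 Å at the transition state, and the forecast of 1.95 Å for Si5-O6 came out 0.03 Å too short, which counts as a hit.

By bond order is meant the Wiberg bond order in the IAO basis, by charge the IAO charge, at B3LYP-D3(BJ)/def2-SVP. With that settled, how far has each bond come at the saddle point? The new bond shows a bond order of 0.42 for Si5-O6 at the transition state, and the old one shows a bond order of 0.47 for Si5-N4. Beside these stand a bond order of 1.50 for N4-C8 and a bond order of 1.29 for C8-O6. Si5-O6 stands at 55% of its change in bond order, and Si5-N4 stands at 41% of its change in bond order. The two forming and breaking bonds have made 48% of their change in bond order on average, and the calculation adds a synchronicity of 0.86 at the transition state. The blind forecast that the transition state would be central holds: this is a central transition state.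

What do the three atoms of the shift carry on the way there? On silicon the calculation pairs a charge of 1.05 e on Si5 at the reactant end of the path with a charge of 1.08 e on Si5 at the transition state. The nitrogen has a charge of -0.43 e on N4 at the reactant end of the path beside a charge of -0.36 e on N4 at the transition state. The oxygen has a charge of -0.52 e on O6 at the reactant end of the path beside a charge of -0.55 e on O6 at the transition state.

What does the step cost? The setting, unless another is named: electronic energy, M06-2X/def2-TZVP//B3LYP-D3(BJ)/def2-SVP, the gas phase, with a barrier measured from the minimum at the reactant end of the path. For the step as a whole the calculation has a 2.8 kcal/mol reaction energy at M06-2X/def2-TZVP//B3LYP-D3(BJ)/def2-SVP in the gas phase, in electronic energy, between the minima at the two ends of the path. The climb to the transition state comes out as a 14.7 kcal/mol barrier at M06-2X/def2-TZVP//B3LYP-D3(BJ)/def2-SVP in the gas phase, in electronic energy, above the minimum at the reactant end of the path. The blind forecast of 25.0 kcal/mol for the barrier in electronic energy above the minimum at the reactant end of the path at M06-2X/def2-TZVP//B3LYP-D3(BJ)/def2-SVP in the gas phase came out 10.3 kcal/mol too high.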